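What are the two sides of the step `COc1ccccc1[C:4]#[N+:1][CH-:8][C:6](C)=[CH2:7]>>COc1ccccc1[C:4]1=[N:1][CH:8]=[C:6](C)[CH2:7]1`, and which bonds between the labelled atoms are new or gone? C4 carries an ortho-methoxyphenyl group, C6 carries a methyl group, C7 is a terminal methylene carbon with two hydrogens, and C8 bears one hydrogen. As drawn, from left to right, this step is a 1,5-electrocyclisation of a C-vinyl nitrile ylide. The reactant is an open chain of five heavy atoms, running C4, N1, C8, C6, C7. Within this chain C4-N1 is drawn as a triple bond and C6-C7 as a double bond, with a formal positive charge on N1 and a formal negative charge on C8. The product is a neutral five-membered ring built from these same five atoms. The new bond is C4-C7, which joins the two ends of the chain and closes the ring. No bond breaks. C4-N1 is drawn as a double bond on the product side. C6-C7 drops to a single bond, leaving C7 as a ring methylene between C4 and C6. C8-C6 rises to a double bond, and C8 keeps its hydrogen as a ring carbon bonded to N1. All energies are electronic energies in the gas phase; both levels are run on one set of geometries, from B3LYP-D3(BJ)/def2-SVP; reaction energies are differences between the reactant and the product, each at its lowest located minimum. For this step the calculation gives a reaction energy of -45.7 kcal/mol at M06-2X/def2-TZVP and of -49.0 kcal/mol at ωB97M-V/def2-TZVP, a shift of -3.3 kcal/mol. Among the 99 steps counted for this class, the shift has its median at -3.9 kcal/mol; -4.2 kcal/mol to -3.2 kcal/mol holds eight of ten; this step is among those counted and lies inside that span. With a further step of this class in hand, the class's rule gives its reaction energy at ωB97M-V/def2-TZVP as the one at M06-2X/def2-TZVP less 3.9 kcal/mol, allowing 0.7 kcal/mol, as far as that span reaches from the median; the margin is on the shift between the two levels alone, not on how accurate either level is. Worked on this step, -45.7 kcal/mol less 3.9 kcal/mol makes -49.6 kcal/mol, against -49.0 kcal/mol at ωB97M-V/def2-TZVP, a gap of 0.6 kcal/mol, inside the margin.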